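The bonds to be made and broken are named by the atom labels of the reaction as drawn, `CO[C:3](C)=[C:2]=O.FC(F)(F)c1ccc([CH:1]=[O:7])cc1>>CO[C@:3]1(C)[C:2](=O)[O:7][C@H:1]1c1ccc(C(F)(F)F)cc1`. As drawn, from left to right, this step is a [2+2] cycloaddition of a ketene with a carbonyl compound to a beta-lactone. Two bonds form: C3-C1 and C2-O7. No bond breaks outright in the drawn structures. Instead, C3-C2 drops to a single bond and C1-O7 drops to a single bond. The partner that supplies C3 and C2 is a ketene with two substituents at one end. C3, the terminal carbon of the cumulated unit, bears a methoxy group and a methyl group and is double-bonded to C2. C2, the central carbon, is also double-bonded to an unlabelled oxygen, which stays attached to it throughout. The other partner is a substituted benzaldehyde. C1 is the aldehyde carbon: it bears one hydrogen and a benzene ring and is double-bonded to O7. The benzene ring carries a trifluoromethyl group para to C1. Each new bond joins an atom of the ketene to an atom of the aldehyde, C3 to C1 and C2 to O7. C3, C2, O7 and C1 make up the four-membered ring of the product. In that ring C3 bears the methoxy and methyl groups, C1 bears the hydrogen and the aryl ring, C2 is the carbonyl carbon and O7 is the ring oxygen. Both C3 and C1 are stereocentres, and the product is drawn as one stereoisomer with a defined configuration at each. The geometries come from B3LYP-D3(BJ)/def2-SVP; the barriers, electronic energies in the gas phase, count from the separated molecules. At M06-2X/def2-TZVP this step's barrier is 15.8 kcal/mol, at ωB97M-V/def2-TZVP 14.8 kcal/mol: a move by -1.0 kcal/mol. Of its class 357 steps are computed alike: for them that move has a median of -0.9 kcal/mol, and eight of ten lie between -1.3 kcal/mol and 0.0 kcal/mol: this step lies inside that span. A next step of this class computed alike: its barrier at M06-2X/def2-TZVP plus the class's median, give or take 0.9 kcal/mol, is what to expect at ωB97M-V/def2-TZVP: it held in eight of ten or more of these steps. Held against this step: the sum, 14.9 kcal/mol, lies 0.1 kcal/mol from the barrier at ωB97M-V/def2-TZVP, 14.8 kcal/mol: inside the allowance.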